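Which groups sit at the reacting atoms of `N#CC[C:8]1=[CH:4][C:2](=O)[C@@H:9]1Cl>>N#CC/[C:8]([CH:4]=[C:2]=O)=[CH:9]/Cl`? C9 carries a chlorine and a hydrogen and is drawn as a stereocentre. C2 is a carbonyl carbon. C8 carries a cyanomethyl group, and C4 carries one hydrogen.

What is each molecule? On the left, `N#CCC1=CC(=O)[C@@H]1Cl` is a four-membered ring that holds a ketone and a carbon-carbon double bond. On the right, `N#CC/C(C=C=O)=C/Cl` is an open chain with a ketene at one end, a cyanomethyl branch, and a chlorinated alkene at the other end.

As drawn, from left to right, this step is an electrocyclic ring opening of a cyclobutenone to a vinylketene.

Which bonds are gone, and which are new? C2-C9 breaks, and that single bond is the one that opens the ring. No new sigma bond appears between atoms that were apart on the left. C2-C4 rises to a double bond. C8-C9 rises to a double bond as well. C4-C8 drops to a single bond.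

What has become of the atoms at the break? On the right, C2 is the central carbon of the ketene, and C9 is an alkene carbon that still bears its chlorine and is no stereocentre.

Throughout this class one molecule becomes another; geometries, harmonic frequencies and energies are all computed at B3LYP-D3(BJ)/def2-SVP in the gas phase; a reaction energy here is the product side's energy less the reactant side's, taken between the reactant and the product, each at its lowest located minimum.

For this step the calculation gives a reaction energy of -6.2 kcal/mol in electronic energy and of -7.1 kcal/mol with zero-point energy: its correction is -0.9 kcal/mol.

Zero-point energy is what vibrations hold even at absolute zero; as many molecules leave as entered, and what changes is how stiff the vibrations are.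

Over 14,077 computed steps of every class in which one molecule becomes another (up to 26 non-hydrogen atoms), the median correction is 0.0 kcal/mol, four in five from -0.9 kcal/mol to +1.8 kcal/mol; for any such step of a class not counted here the electronic reaction energy stands as the estimate; margin 1.8 kcal/mol.

In this one class 919 steps are counted: median correction -1.0 kcal/mol, four fifths of them between -1.3 kcal/mol and -0.6 kcal/mol; the step told here stands inside that range.

The finer rule puts the reaction energy with zero-point energy of a further step of the class at its electronic reaction energy less 1.0 kcal/mol, margin 0.4 kcal/mol (how far that range reaches from its median); neither margin says how accurate a reaction energy is at this level: each measures the spread of the correction.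

Worked on this step, the rule by the count of molecules keeps -6.2 kcal/mol; computed: -7.1 kcal/mol; 0.9 kcal/mol apart, inside the count's margin of 1.8 kcal/mol.

Worked with the class's median, -6.2 kcal/mol less 1.0 kcal/mol comes to -7.2 kcal/mol, 0.1 kcal/mol from the computed -7.1 kcal/mol, inside the class's margin of 0.4 kcal/mol; of the two the class's rule lands nearer.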